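`CC(=O)[N-:9]/[N+:5](C)=[N:8]/C(F)F.C[C:1]#[CH:7]>>CC(=O)[N:9]1[N:5](C)[N:8](C(F)F)[C:1](C)=[CH:7]1`

`CC(=O)[N-:9]/[N+:5](C)=[N:8]/C(F)F.Br[C:1]#[CH:7]>>CC(=O)[N:9]1[N:5](C)[N:8](C(F)F)[C:1](Br)=[CH:7]1`

The two reactions shown share their class: either one, taken from left to right as drawn, is a 1,3-dipolar cycloaddition of an azimine to an alkyne.

The single change between the two structures is the group on C1: a methyl group in the methyl member, a bromine atom in the bromo member. The left-hand side of each reaction holds two molecules. One is the azimine, an open chain of three nitrogen atoms: N9 bears an acetyl group and a formal negative charge, N5 bears a methyl group and a formal positive charge, and N8 bears a difluoromethyl group. The other is the alkyne, in which C1 is joined to C7 by a triple bond. The right-hand side holds one neutral molecule, a five-membered ring of N9, N5, N8, C1 and C7. In both members, the right-hand side has two bonds that the left-hand side lacks: N8-C1 forms and N9-C7 forms. No link between two atoms is gone. The N8-N5 double bond drops to a single bond, and the C1-C7 triple bond drops to a double bond. On both sides the changed group stands on C1 itself, an atom whose bonds change: on the left at one end of the alkyne, on the right on the ring carbon next to N8 and C7.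

Right-hand side less left-hand side, taken between the separate, relaxed molecules of the two sides: that is either member's reaction energy; the four reaction energies are electronic energies, computed for the gas phase; structures are not part of the comparison: reactants and products are those optimised at B3LYP-D3(BJ)/def2-SVP for both levels; lower means more negative or less positive, and a lower member is named only where the two differ by more than 1.0 kcal/mol. At B3LYP/def2-SVP the reaction energy of the methyl member is -62.7 kcal/mol and that of the bromo member -66.0 kcal/mol: a difference of 3.3 kcal/mol, and the bromo member lies lower. For the reaction energy at B3LYP-D3(BJ)/def2-SVP the calculation returns -70.5 kcal/mol for the methyl member and -74.1 kcal/mol for the bromo member: a difference of 3.6 kcal/mol, and the bromo member lies lower. The bromo member's reaction energy less the methyl member's equals the energy of an exchange on paper, in which the bromo member's reaction runs forwards and the methyl member's backwards. Between B3LYP/def2-SVP and B3LYP-D3(BJ)/def2-SVP the shifts in reaction energy are -7.8 kcal/mol for the methyl member, -8.1 kcal/mol for the bromo member: the difference goes from -3.3 kcal/mol to -3.6 kcal/mol, a change of 0.3 kcal/mol. For this class the count runs over 570 pairs, which draw on 377 reactions: by size, reaction energies shift by 8.0 kcal/mol in the median and differences change by 0.4 kcal/mol; eight in ten differences change by no more than 0.9 kcal/mol; a lower member can be named at B3LYP/def2-SVP in 460 pairs: at B3LYP-D3(BJ)/def2-SVP the same member is lower in 424, the other in none, and the call is too close in 36; that count includes this pair. If the pair is a new one of this class, the difference at B3LYP/def2-SVP serves as the estimate at B3LYP-D3(BJ)/def2-SVP, to within 0.9 kcal/mol eight times out of ten; in 424 of the 460 ranked pairs the lower member stays the same; one reaction energy alone shifts by 8.0 kcal/mol in the median, at least double the 0.4 kcal/mol of a difference; agreement between the two settings is counted; the accuracy of either level is a separate matter. For this pair the rule is off by 0.3 kcal/mol, a miss within the 0.9 kcal/mol that covers eight pairs in ten; the bromo member stays the lower member, at B3LYP/def2-SVP and at B3LYP-D3(BJ)/def2-SVP.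

How often such an estimate holds was counted on some computed cases of the class; for further cases it may hold less often.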